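`[H]/N=[C:9](\C[C:4](N)=[O:5])[C:2](=O)O`

What happens to the atoms in this step, and how high is its barrier?

The ring in which the bonds change holds four atoms at the saddle point: C2, O5, C4 and C9. The reaction as drawn is `[H]/N=[C:9](\C[C:4](N)=[O:5])[C:2](=O)O>>[H]/N=[C:9]1\C[C:4]1(N)[O:5][C:2](=O)O`. In this step, as in every member of its class, a carbon-carbon bond forms, a carbon-oxygen bond forms, a carbon-carbon bond breaks and a carbon-oxygen double bond becomes a single bond; the members are steps that start from one molecule, all from two public data sets and recomputed here. The sorting looks at the changing bonds and at which of them share an atom, at nothing beyond in the molecule; the members hold up to 10 non-hydrogen atoms.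

Let us take the reactant first, an open chain with three functional groups. C9 is the imine carbon: it carries a double bond to a nitrogen that bears one hydrogen. C9 is also bonded to C2, the carbon of a carboxylic acid group, and to a methylene carbon. That methylene carbon leads on to C4, the carbon of a primary amide, which bears an amino group and the carbonyl oxygen O5. The two ends of the new carbon-carbon bond, C4 and C9, therefore stand on either side of the methylene carbon.

Now the changes. C4-C9 forms and closes a three-membered carbon ring with the methylene carbon. C2-C9 breaks, C2-O5 forms, and C4-O5 drops to a single bond. In the product, C4 is a ring carbon bearing the amino group and O5, while C2 bears three oxygens, one of them O5, as the carbon of a carbonate monoester.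

Both barriers count from the minimum at the reactant end of the path, at B3LYP-D3(BJ)/def2-SVP in the gas phase, with geometries and harmonic frequencies of that level; in this class one molecule passes through the saddle point. The energy that vibrations keep at absolute zero, the zero-point energy, differs between starting point and saddle point: that difference is added to the electronic barrier. -2.3 kcal/mol: that is the correction of this step, whose barrier is 92.8 kcal/mol in electronic energy and 90.5 kcal/mol with zero-point energy. 118 steps counted for the class: a median correction of -2.3 kcal/mol, four in five between -3.8 kcal/mol and -1.5 kcal/mol; this step's correction lies inside that range. For a further step of the class: its electronic barrier less 2.3 kcal/mol, margin 1.5 kcal/mol: enough in at least four of five counted steps. Here: 90.5 kcal/mol with the median correction, 90.5 kcal/mol by the calculation: 0.0 kcal/mol apart, inside the margin.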